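`CC(=O)N1[CH2:8][CH:6]=[C:3](c2ccc(C#N)cc2)[CH2:1]1`

Notes to self on this dehydrogenation. The nitrogen carries the acetyl group and is bonded to C1 and C8, the two saturated carbons of the five-membered ring. C1 is also bonded to C3, which carries the cyanophenyl group. C8 is also bonded to C6, and C6-C3 is the ring double bond. H1 sits on C1 and H8 sits on C8.

As drawn: `CC(=O)N1[CH2:8][CH:6]=[C:3](c2ccc(C#N)cc2)[CH2:1]1>>CC(=O)n1[cH:8][cH:6][c:3](-c2ccc(C#N)cc2)[cH:1]1.[H][H]`

H8-C8 and C1-H1 break, and H8-H1 forms. C8-C6 and C3-C1 gain double-bond character, while C6-C3 drops to a single bond.

As drawn, from left to right, this step is a loss of dihydrogen from a five-membered ring (a 1,4-elimination across the ring).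

The forecaster reasoned that both carbon-hydrogen bonds would break and the new bond would form in a single cyclic transition state. It argued that two strong carbon-hydrogen bonds would have to be largely broken before the new bonds were formed. The five-membered ring should also make it awkward to bring H1 and H8 within bonding distance. The forecaster thought the acetyl group would tie up the nitrogen lone pair and offer little help. The cyanophenyl group should add only a small stabilisation. For the overall energy, the forecaster reasoned that the stabilisation of the aromatic ring and the new hydrogen-hydrogen bond would roughly pay for the two lost carbon-hydrogen bonds. It also argued that acylation on nitrogen would weaken the aromatic gain, and it expected the step to end slightly uphill.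

Now the energies. For everything that comes next, unless the sentence names something else, read every energy as electronic energy at ωB97M-V/def2-TZVP on geometries from B3LYP-D3(BJ)/def2-SVP in the gas phase and every barrier as measured from the reactant at its lowest located minimum.

The climb to the saddle point comes out as a 60.4 kcal/mol barrier at ωB97M-V/def2-TZVP//B3LYP-D3(BJ)/def2-SVP in the gas phase, in electronic energy, above the reactant at its lowest located minimum. The blind forecast of 46.0 kcal/mol for the barrier in electronic energy above the reactant at its lowest located minimum at ωB97M-V/def2-TZVP//B3LYP-D3(BJ)/def2-SVP in the gas phase was 14.4 kcal/mol too low.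

The reactant end of the path is a starting point of its own. Counted from there, the calculation has a 60.2 kcal/mol barrier at ωB97M-V/def2-TZVP//B3LYP-D3(BJ)/def2-SVP in the gas phase, in electronic energy, above the minimum at the reactant end of the path.

Next come other levels on the same geometries. The barrier in electronic energy above the reactant at its lowest located minimum in the gas phase, always with the saddle point and the minima on both sides as optimised at B3LYP-D3(BJ)/def2-SVP, comes to 57.9 kcal/mol at B3LYP-D3(BJ)/def2-SVP, 62.3 kcal/mol at B3LYP/6-31G(d), 60.7 kcal/mol at B3LYP-D3(BJ)/6-31G(d) and 60.4 kcal/mol at ωB97M-V/def2-TZVP.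

Two shifts are worth keeping for later. Going from B3LYP-D3(BJ)/def2-SVP to B3LYP/6-31G(d)//B3LYP-D3(BJ)/def2-SVP, in electronic energy in the gas phase, raises the barrier, counted from the reactant at its lowest located minimum, by 4.4 kcal/mol. Likewise, going from B3LYP-D3(BJ)/def2-SVP to B3LYP-D3(BJ)/6-31G(d)//B3LYP-D3(BJ)/def2-SVP, in electronic energy in the gas phase, raises the barrier, counted from the reactant at its lowest located minimum, by 2.8 kcal/mol.

Last question: where does the step lead? The path ends on a 15.4 kcal/mol reaction energy at ωB97M-V/def2-TZVP//B3LYP-D3(BJ)/def2-SVP in the gas phase, in electronic energy, between the minima at the two ends of the path. The same two minima carry a 14.3 kcal/mol reaction energy at B3LYP-D3(BJ)/def2-SVP in the gas phase, in electronic energy, between the minima at the two ends of the path. The calculation also has a 16.8 kcal/mol reaction energy at ωB97M-V/def2-TZVP//B3LYP-D3(BJ)/def2-SVP in the gas phase, in electronic energy, between the separate, relaxed molecules of the two sides. The blind forecast of 3.0 kcal/mol for the reaction energy in electronic energy between the separate, relaxed molecules of the two sides at ωB97M-V/def2-TZVP//B3LYP-D3(BJ)/def2-SVP in the gas phase was 13.8 kcal/mol too low.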